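Where between the two structures of this step does the transition state lie, and how high is it?

The step as drawn is `C[C:11](/[CH:10]=[CH:2]\[CH:4]=[C:5](\Cl)[CH:3]=[CH2:9])=[CH2:6]>>C/[C:11]1=[CH:10]/[CH:2]=[CH:4]\[C:5](Cl)=[CH:3]/[CH2:9][CH2:6]1`.

As drawn, from left to right, this step is an 8 pi electrocyclic ring closure of an octatetraene. The barrier is counted from the lowest conformer of the tetraene; the reactant end of the computed path is a coiled form of the chain that lies above that conformer, so a height counted from that end is smaller and is not the barrier of the reaction.

Which bonds have to change? The open chain runs through eight carbons, from C9 by way of C3, C5, C4, C2, C10 and C11 to C6, and the drawn product holds an eight-membered ring. One new bond forms, C9-C6. C9-C3, C5-C4, C2-C10 and C11-C6 each drop to a single bond, while C3-C5, C4-C2 and C10-C11 each rise to a double bond.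

What sits on or near the reacting atoms? C9 and C6 are methylene ends that carry hydrogens alone. A methyl group stands on C11, the neighbour of C6. Chlorine stands on C5, and C3 lies between C5 and C9.

How close have the two ends come at the saddle point? The optimised structure has C9-C6 at 2.33 Å at the transition state, against C9-C6 at 1.53 Å at the product end of the path.

How far has each bond changed by then? Here by bond order is meant the Wiberg bond order in the IAO basis, by charge the IAO charge, at B3LYP-D3(BJ)/def2-SVP. C9-C6 stands at 25% of its change in bond order at the transition state, with C9-C6 with a bond order of 0.29. Beside the new bond, the chain has C9-C3 with a bond order of 1.56 and C11-C6 with a bond order of 1.53. One atom inward from these stand C3-C5 with a bond order of 1.30 and C10-C11 with a bond order of 1.29.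

Does either end hand electrons to the other as they meet? One end has a charge of -0.25 e on C9 at the reactant end of the path and a charge of -0.24 e on C9 at the transition state. Its partner has a charge of -0.27 e on C6 at the reactant end of the path and a charge of -0.26 e on C6 at the transition state.

Where, then, does this point lie on the path? In the calculation, the transition state is early.

How high is the pass? For all energies here, the setting, unless another is named: electronic energy with zero-point energy, ωB97M-V/def2-TZVP//B3LYP-D3(BJ)/def2-SVP, the gas phase, with a barrier measured from the reactant at its lowest located minimum. The computed climb comes out as a barrier of 14.5 kcal/mol at ωB97M-V/def2-TZVP//B3LYP-D3(BJ)/def2-SVP in the gas phase, in electronic energy with zero-point energy, above the reactant at its lowest located minimum.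

And where does the step end? The ring stands at a reaction energy of -16.2 kcal/mol at ωB97M-V/def2-TZVP//B3LYP-D3(BJ)/def2-SVP in the gas phase, in electronic energy with zero-point energy, between the reactant and the product, each at its lowest located minimum.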